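The forecaster saw the drawn structures, the bonds that change, the level and the medium. It saw no number of the calculation. The step as drawn runs `O=[N+]([O-])/[CH:8]=[CH:3]/[CH:1]=[CH2:4].N#C[C:7]#[CH:6]>>N#C[C:7]1=[CH:6][CH2:4][CH:1]=[CH:3][C@H:8]1[N+](=O)[O-]`. As drawn, from left to right, this step is a Diels-Alder reaction with an alkyne as the dienophile. Partner A is `[CH2:4]=[CH:1]/[CH:3]=[CH:8]/[N+](=O)[O-]`, which bears C1, C3, C4 and C8, and partner B is `[CH:6]#[C:7]C#N`, which bears C6 and C7.

Reading the drawing, the nitro group sits on C8, at one end of the four-carbon chain of partner A, and the cyano group sits on C7 of partner B. Two new bonds form, C4-C6 and C8-C7, and they close a six-membered ring. In the drawn product C1-C3 rises to a double bond, while C4-C1 and C3-C8 each drop to a single bond. C6-C7 goes from a triple bond to a double bond.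

The forecaster reasoned that the nitro group would drain density from partner A, and that the cyano group would make partner B a decent acceptor. It judged this a poor electronic match, since two acceptor-bearing partners should pair badly. The forecaster expected a barrier a little above that of an unactivated pair, with some help expected from the cyano group. The forecaster assumed that any donor character left in partner A should be concentrated at C4, though the nitro group in fact makes that carbon the diene's electrophilic end, and that C6 should be the most electrophilic carbon of partner B. The forecaster reasoned that C4-C6 would be the more developed bond at the saddle point. C8-C7 should lag, since it would join two carbons that each bear a withdrawing group. The forecaster concluded that the transition state would be central, with one bond fairly advanced and the other still long.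

Now the energies: here the level is ωB97M-V/def2-TZVP//B3LYP-D3(BJ)/def2-SVP in the gas phase, energies are told in electronic energy and a barrier is measured from the separated molecules, save where something else is named. In the calculation, one set of structures, the saddle point and the minima on both sides as optimised at B3LYP-D3(BJ)/def2-SVP, gives a barrier in electronic energy above the separated molecules in the gas phase of 15.6 kcal/mol at B3LYP-D3(BJ)/def2-SVP, 14.5 kcal/mol at B3LYP-D3(BJ)/6-31G(d), 20.7 kcal/mol at M06-2X/6-311+G(d,p), 14.1 kcal/mol at PBE0-D3(BJ)/def2-SVP and 22.7 kcal/mol at ωB97M-V/def2-TZVP. The blind forecast of 24.0 kcal/mol for the barrier in electronic energy above the separated molecules at ωB97M-V/def2-TZVP//B3LYP-D3(BJ)/def2-SVP in the gas phase proved 1.3 kcal/mol too high, which counts as a hit. A change of medium comes next. At B3LYP-D3(BJ)/def2-SVP, in electronic energy, the SMD (solvation model based on density) continuum model of acetonitrile in place of the gas phase lowers the barrier, counted from the separated molecules, by 2.9 kcal/mol. At B3LYP-D3(BJ)/def2-SVP, in electronic energy, the SMD (solvation model based on density) continuum model of toluene in place of the gas phase moves the barrier, counted from the separated molecules, by 0.8 kcal/mol: the two values count as about the same. The whole step comes to a -65.2 kcal/mol reaction energy at ωB97M-V/def2-TZVP//B3LYP-D3(BJ)/def2-SVP in the gas phase, in electronic energy, between the separate, relaxed molecules of the two sides.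

Now the saddle point itself, which has a single imaginary frequency of 436i cm-1. The path has a single stage. The optimised structure has a C4-C6 distance of 2.07 Å at the transition state. For this distance, the forecast of 2.15 Å for C4-C6 proved 0.08 Å too long, which counts as a hit. The other new bond stands at a C8-C7 distance of 2.61 Å. The forecast of 2.45 Å for C8-C7 proved 0.16 Å too short. For scale, the calculation has a C4-C6 distance of 1.49 Å at the product end of the path and a C8-C7 distance of 1.51 Å. C4-C6 makes up 78% of the stretching of the two forming bonds in the imaginary mode, and C8-C7 makes up 22% of the stretching of the two forming bonds in the imaginary mode.

For the next numbers, by bond order is meant the Wiberg bond order in the IAO basis, by charge the IAO charge, at B3LYP-D3(BJ)/def2-SVP. The bond order of C8-C7 at the transition state, 0.17, is smaller than that of C4-C6, 0.40. C4-C6 has made 38% of its change in bond order at the transition state, and C8-C7 has made 17% of its change in bond order. On average the two forming bonds stand at 28% of their change in bond order. The two forming bonds show a synchronicity of 0.62 at the transition state. As for the look of the transition state, the blind forecast that the transition state would be central does not hold: this is an early transition state.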